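A: What does it take to go from left to right in `CCC1(CC)CC[C:9](=[O+:4][O-:7])CC1>>CCC1(CC)CC[C:9]2(CC1)[O:4][O:7]2`?

B: Start with what sits around the reacting atoms. C9 is a ring carbon with a methylene group on each side. O4 stands on it by a double bond and carries a positive formal charge, and O7, at the open end, carries a negative one. The ring has six members, and two ethyl groups share the carbon across the ring.

As drawn, from left to right, this step is a closure of a carbonyl oxide to a dioxirane.

Reading the two sides against each other, C9-O7 forms, and C9-O4 drops to a single bond. The new ring in the product has three members. That leaves some open questions. How long is the forming bond at the saddle point, and how far has it come? How much bond order does C9-O4 keep there? Where does the charge go as the ring closes?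

Take the geometry to begin with. The optimised saddle point has C9-O7 at 2.02 Å at the transition state, and the path finishes with C9-O7 at 1.40 Å at the product end of the path. For the electronic side, by bond order is meant the Wiberg bond order in the IAO basis, by charge the IAO charge, at B3LYP-D3(BJ)/def2-SVP. The calculation finds a bond order of 0.34 for C9-O7 at the transition state and a bond order of 1.35 for C9-O4. In terms of progress, C9-O7 has made 7% of its change in bond order. On the position along the path, the transition state is early, and the path runs in one stage.

Now the charges at the two ends of the new bond. One end goes from C9 with a charge of 0.30 e at the reactant end of the path to C9 with a charge of 0.43 e at the transition state. The other goes from O7 with a charge of -0.47 e at the reactant end of the path to O7 with a charge of -0.45 e at the transition state.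

That leaves the energy: how high is the climb, and where does the step end? For what comes now, energies are given in free energy (low modes after Grimme, 1 atm) at B3LYP-D3(BJ)/def2-TZVP//B3LYP-D3(BJ)/def2-SVP in the gas phase and a barrier is counted from the reactant at its lowest located minimum, unless something else is named. Closing the ring costs a 21.0 kcal/mol barrier at B3LYP-D3(BJ)/def2-TZVP//B3LYP-D3(BJ)/def2-SVP in the gas phase, in free energy (low modes after Grimme, 1 atm), above the reactant at its lowest located minimum. The step ends with a -17.1 kcal/mol reaction energy at B3LYP-D3(BJ)/def2-TZVP//B3LYP-D3(BJ)/def2-SVP in the gas phase, in free energy (low modes after Grimme, 1 atm), between the reactant and the product, each at its lowest located minimum.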